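Bonds to make and break in `Fc1ccc(/[N:3]=[CH:9]/[O:6][c:1]2ccccc2)cc1>>Fc1ccc([N:3]([CH:9]=[O:6])[c:1]2ccccc2)cc1`: C1-N3 forms, C1-O6 breaks. The step drawn here, read from left to right, is a Chapman rearrangement. The reactant is a phenyl formimidate, and its reacting atoms make up an open chain of four: C1, O6, C9, N3. C1 is the ring carbon of an unsubstituted phenyl group and carries no hydrogen; its only neighbour outside the ring is O6. O6 links C1 to C9. C9 carries one hydrogen and has a double bond to N3. N3 has one further substituent, a para-fluorophenyl group, with the fluorine on the ring carbon opposite the one bonded to N3. In the step, C1 passes from O6 to N3, and the ends of the chain become bonded. O6-C9 rises to a double bond. C9-N3 drops to a single bond. The product is a formamide: O6 now has C9 as its only neighbour, and C9 bears the hydrogen and the double-bonded oxygen. N3 has three carbon neighbours, namely C9, C1 and the ring carbon of the para-fluorophenyl group, and it carries no hydrogen. The nitrogen therefore bears two different aryl groups and a formyl group. Reactant and product are isomers, and neither has a formal charge. All barriers rest on electronic energies from B3LYP-D3(BJ)/def2-SVP; as its zero a barrier has the reactant at its lowest located minimum; nothing was optimised in a solvent model: the gas-phase geometries are kept, and the energy in such a model is computed on them as they are. From the gas phase to a conductor-like polarizable continuum model of toluene this step's barrier goes from 44.8 kcal/mol to 43.6 kcal/mol: a change of -1.2 kcal/mol. Looking at all 151 counted steps of this class, this change of medium moves the barrier by -1.1 kcal/mol in the median; -1.9 kcal/mol to -0.6 kcal/mol covers eight of ten steps; this step, itself counted, lies within that span. Where a further step of this class comes in, take 1.1 kcal/mol off its barrier in the gas phase to estimate the one in the conductor-like model of toluene; the margin that goes with the estimate is 0.8 kcal/mol, the span's greatest distance from the median; the margin is as wide as the shift scatters in the class and says nothing of a model's accuracy; at 0.8 kcal/mol the margin is over half of the median's 1.1 kcal/mol: the rule says which way the barrier shifts rather than how far. Carried out on this step, the rule gives 44.8 kcal/mol less 1.1 kcal/mol, that is 43.7 kcal/mol; the barrier computed in the conductor-like model of toluene is 43.6 kcal/mol, and that leaves 0.1 kcal/mol, inside the margin; with nothing taken off the gap would be 1.2 kcal/mol.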